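Take the drawing and read off which groups sit at the reacting atoms: `CC(=O)[N-:3][N+:6](C)=[CH2:5].NC(=O)[CH:7]=[CH2:1]>>CC(=O)[N:3]1[N:6](C)[CH2:5][CH2:1][C@@H:7]1C(N)=O`. As drawn, from left to right, this step is a 1,3-dipolar cycloaddition of an azomethine imine to an alkene. What does the left-hand molecule bring? An acetyl group sits on N3, which carries the formal negative charge. Beside it stands N6, with a methyl group and the formal positive charge, and N6 is joined by a double bond to C5, a methylene end. And the right-hand molecule? Its double bond runs from C7, which bears the carbamoyl group and one hydrogen, to C1, a methylene end with no other group on it. Which bonds change, then? Two bonds form: C5-C1 forms, linking the two methylene ends, and N3-C7 forms, linking the nitrogen with the acetyl group to the carbon with the carbamoyl group. C5-N6 drops to a single bond, and C1-C7 drops to a single bond. What do you have in the product? You have a five-membered ring of N3, N6, C5, C1 and C7, with neutral nitrogens as drawn and with C7 drawn as a stereocentre. No structure was relaxed in a solvent model: each such model acts on the gas-phase geometries as they are; the barriers told here are electronic energies, all at B3LYP-D3(BJ)/def2-SVP; the zero of every barrier is the separated molecules. This step's barrier stands at 2.1 kcal/mol in the gas phase and at 3.6 kcal/mol in a conductor-like polarizable continuum model of toluene, and the shift is +1.5 kcal/mol. Taking the 222 counted steps of the class together, the same change of medium shifts the barrier by +1.6 kcal/mol in the median, and by +0.8 kcal/mol to +2.6 kcal/mol in eight of ten; this step is one of the counted; it lies within that span. With a further step of the class in view, add 1.6 kcal/mol to the value in the gas phase, and the result estimates that step's barrier in the conductor-like model of toluene; that estimate has a margin of 1.0 kcal/mol, the farthest that the span runs from its median; that margin is on the change of medium alone; the margin of this class is larger than half of its median shift (1.0 kcal/mol against 1.6 kcal/mol): in eight of ten counted steps the barrier shifts the same way, by +0.8 kcal/mol at one end and +2.6 kcal/mol at the other. For the step at hand, 2.1 kcal/mol plus 1.6 kcal/mol gives 3.7 kcal/mol, beside 3.6 kcal/mol computed in the conductor-like model of toluene; the gap, 0.1 kcal/mol, lies inside the margin; the barrier in the gas phase, left as it is, lies 1.5 kcal/mol from the value computed in the conductor-like model of toluene. This step's numbers are for its exo transition state.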